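Follow the step `O=c1o[cH:2][cH:6][cH:8][cH:3]1.c1csc([CH:5]=[CH2:1])c1>>O=C1O[C@@H:2]2[CH:6]=[CH:8][C@H:3]1[CH2:1][C@@H:5]2c1cccs1` along its path from the reactant end to the product end.

Start with the groups. In `O=c1[cH:3][cH:8][cH:6][cH:2]o1` the ring holds one oxygen atom and one carbonyl group, and these two are bonded to each other. C2 is the carbon on the ring oxygen. C3 is the carbon next to the carbonyl carbon. Between them run C6 and C8, each with one hydrogen. C2 and C3 each carry one hydrogen as well. In `[CH2:1]=[CH:5]c1cccs1` the double bond joins C5 and C1. C5 carries the thiophene ring and one hydrogen, and C1 is the methylene end.

The drawing of `O=C1O[C@@H:2]2[CH:6]=[CH:8][C@H:3]1[CH2:1][C@@H:5]2c1cccs1` has two new bonds: C3-C1 forms and C2-C5 forms. C2 keeps the ring oxygen, C3 keeps the carbonyl carbon, and C5 keeps the thiophene ring. The carbonyl carbon and the ring oxygen bridge C2 and C3. C8-C6 rises to a double bond. C3-C8 drops to a single bond, C6-C2 drops to a single bond, and C1-C5 drops to a single bond.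

As drawn, from left to right, this step is a Diels-Alder reaction of a 2-pyrone with an alkene.

The drawing leaves open the energy of the path and the place of its transition state. Here the level is B3LYP-D3(BJ)/def2-SVP in the gas phase, energies are told in electronic energy and a barrier is measured from the complex of the two partners, save where something else is named. Further, by bond order is meant the Wiberg bond order in the IAO basis, by charge the IAO charge.

Along the path, the atoms to watch are C3 with C1 and C2 with C5. 4% of the way along the stretch of the path in which the bonds change, the electronic energy at B3LYP-D3(BJ)/def2-SVP in the gas phase lies 11.1 kcal/mol above the complex of the two partners; C3-C1 measures 2.59 Å (bond order 0.07), C2-C5 measures 2.71 Å (0.05).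

Where on the path does the transition state lie? The transition state is reached at 49% of the stretch of the path in which the bonds change.

How far have the bond changes come at that transition state? Judged by how far the bond changes have come at the transition state, 42% on average (under 40% early, over 60% late), the transition state is central; the per cent of the stretch says where it lies on the way, which is another measure.

How high does the path reach at the transition state? The calculation gives a 24.1 kcal/mol barrier above the complex of the two partners, in electronic energy at B3LYP-D3(BJ)/def2-SVP in the gas phase. Beside it stands a 26.9 kcal/mol barrier above the complex of the two partners, in electronic energy at ωB97M-V/def2-TZVP//B3LYP-D3(BJ)/def2-SVP in the gas phase. The path has a single stage.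

The atoms to look at are again C3 with C1 and C2 with C5. 49% of the way along the stretch of the path in which the bonds change, the electronic energy at B3LYP-D3(BJ)/def2-SVP in the gas phase lies 24.1 kcal/mol above the complex of the two partners; C3-C1 measures 2.09 Å (bond order 0.46), C2-C5 measures 2.29 Å (0.33).

At 49% of that stretch the path is not yet at its end: the energy there lies 38.0 kcal/mol above the minimum at the product end of the path. The step has a reaction energy of -13.9 kcal/mol between the minima at the two ends of the path, in electronic energy at B3LYP-D3(BJ)/def2-SVP in the gas phase. With the geometries unchanged, a better level, ωB97M-V/def2-TZVP, gives this step a reaction energy of -22.0 kcal/mol.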